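The first thought goes to the structures themselves: `Fc1c(F)c(F)c(/[CH:3]=[CH:4]/[O:1][CH2:6][C:8]#[CH:9])c(F)c1F>>Fc1c(F)c(F)c([C@@H:3]([CH:9]=[C:8]=[CH2:6])[CH:4]=[O:1])c(F)c1F`. The forecaster thought of a thermal shift in which O1, C4, C3, C9, C8 and C6 would reorganize as one cyclic array.

What does the drawing demand? O1-C6 breaks and C3-C9 forms. C4-O1 rises to a double bond, and C3-C4 drops to a single bond. C6-C8 rises to a double bond, while C8-C9 goes from triple to double as drawn. The pentafluorophenyl ring stands on C3, and the new aldehyde carbon is C4.

As drawn, from left to right, this step is a propargyl Claisen-type [3,3]-sigmatropic rearrangement to an allene.

How high should the barrier be? The forecaster reasoned that the aryl ring would be conjugated with the enol ether double bond in the reactant and would lose that conjugation in the product. That loss should raise the barrier somewhat. The forecaster argued that the fluorines would lower the nucleophilic character of C3 and would slow the new bond. The alkyne terminus was thought to be less suited to bonding than an alkene terminus, and the cumulated allene was expected to cost extra energy. The forecaster concluded that these effects would all push the barrier up.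

How long should the two changing bonds be at the saddle point? The forecaster expected O1-C6 to be stretched and C3-C9 to stay long. It reasoned that the aryl group on C3 would make the forming bond slightly longer.

Where should the transition state sit? The forecaster pictured it roughly midway between reactant and product.

Now the calculation, which takes these questions in turn. Energies are given in free energy (low modes after Grimme, 1 M) at ωB97M-V/def2-TZVP//B3LYP-D3(BJ)/def2-SVP in the gas phase, unless something else is named, and a barrier is counted from the reactant at its lowest located minimum.

How many stages lie between the two ends? The path has a single stage. The step as a whole comes to a reaction energy of -20.8 kcal/mol in free energy (low modes after Grimme, 1 M) between the separate, relaxed molecules of the two sides at ωB97M-V/def2-TZVP//B3LYP-D3(BJ)/def2-SVP in the gas phase.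

How high is the climb? The calculation arrives at a barrier in free energy (low modes after Grimme, 1 M) above the reactant at its lowest located minimum at ωB97M-V/def2-TZVP//B3LYP-D3(BJ)/def2-SVP in the gas phase that comes to 31.0 kcal/mol. The blind forecast of 30.0 kcal/mol for the barrier in free energy (low modes after Grimme, 1 M) above the reactant at its lowest located minimum at ωB97M-V/def2-TZVP//B3LYP-D3(BJ)/def2-SVP in the gas phase lies 1.0 kcal/mol under the calculated value and counts as a hit.

Next, the bond that breaks. The ether linkage starts with O1-C6 at 1.42 Å at the reactant end of the path, and the optimised saddle point has O1-C6 at 1.85 Å at the transition state. The forecast of 1.98 Å for O1-C6 is 0.13 Å longer than the calculated value and counts as a hit.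

The new carbon-carbon bond is the other length to settle. The allene product carries C3-C9 at 1.52 Å at the product end of the path, and the optimised saddle point carries C3-C9 at 2.25 Å at the transition state. The forecast of 2.30 Å for C3-C9 is 0.05 Å longer than the calculated value and counts as a hit.

What remains is how far the electrons have moved at that point. The bond orders are of Wiberg's kind, in the IAO basis and the charges are IAO charges, at B3LYP-D3(BJ)/def2-SVP. The two ends of the breaking bond are a place to start. The reactant has a charge of -0.31 e on O1 at the reactant end of the path and a charge of -0.05 e on C6. The saddle point has a charge of -0.39 e on O1 at the transition state and a charge of -0.12 e on C6.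

The bonds of the ring come next. The computed structure has a bond order of 0.30 for C3-C9 and a bond order of 0.48 for O1-C6. On the oxygen side of the ring stand a bond order of 1.40 for C4-O1 and a bond order of 1.43 for C3-C4. On the alkyne side stand a bond order of 1.38 for C6-C8 and a bond order of 2.46 for C8-C9.

Measured against the two ends of the path, C3-C9 has covered 30% of the way to its product bond order, and O1-C6 has covered 49% of the way to its product bond order. On average the two forming and breaking bonds stand at 40% of their change in bond order. The blind forecast that the transition state would be central does not hold: this is an early transition state.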